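I start with what is drawn. The reactant `C[C@@H]1[N:5](C)[C@@H:2]1[C:4]#N` is a three-membered ring made of N5, C2 and a carbon that bears a methyl group. N5 carries a methyl group too. C2 carries the cyano group, and C4 is the carbon of that group. N5 and C2 are neighbours in the ring.

Now the product, `C[C@@H]1[N+:5](C)([C:4]#N)[CH-:2]1`. The ring is still there. The cyano group now sits on N5, which has a positive formal charge. C2 keeps one hydrogen and has a negative formal charge. So two bonds change. C4-N5 forms. C2-C4 breaks. C4, N5 and C2 make a ring of three atoms at the transition state. The cyano group moves from one ring atom to the next one.

What would one expect from the drawings alone? The forecaster reasoned that the lone pair on N5 could reach toward C4 while C4 was still held by C2. It therefore expected the new bond to change ahead of the breaking one. The forecaster judged the step to be steeply uphill, since the product would place a negative charge on a carbon that had lost its cyano group. From that it expected a late transition state, one that should look like the product. The forecaster pictured a single continuous swing of the cyano group over the ring edge, and it expected no intermediate on the way. The barrier should, it thought, lie a little above the energy of that product.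

Before I walk the path I fix my conventions. For energies: unless something else is named, an energy here is an electronic energy at B3LYP-D3(BJ)/def2-SVP in the gas phase, and a barrier is counted from the minimum at the reactant end of the path. For bonds: bond orders are Wiberg bond orders in the IAO basis.

I commit to the sequence question now. What do the two bonds do along the path? On the sequence: the blind forecast that C4-N5 would change before C2-C4 along the path holds: along the path C4-N5 changes before C2-C4. The calculation places each bond on the path: C4-N5 is half changed at 36% of the stretch of the path in which the bonds change, and C2-C4 is half changed at 60% of that stretch.

Next, the top of the path. I want to see how C4 is held between its two partners there. The calculation gives this arrangement: 69% into the stretch of the path in which the bonds change, the electronic energy at B3LYP-D3(BJ)/def2-SVP in the gas phase stands at 80.1 kcal/mol above the minimum at the reactant end of the path; C4-N5 is 1.41 Å long (bond order 0.93), C2-C4 is 1.88 Å long (0.40). On the position of that point: the blind forecast that the transition state would be late holds: judged by how far the bond changes have come, the transition state is late.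

What remains beyond the top? I look at the end of the stretch, at the contact that C4 still has with C2 and at the energy there. At that end, 100% into the stretch of the path in which the bonds change, the electronic energy at B3LYP-D3(BJ)/def2-SVP in the gas phase stands at 74.9 kcal/mol above the minimum at the reactant end of the path; C4-N5 is 1.36 Å long (bond order 1.07), C2-C4 is 2.22 Å long (0.11). On the shape of the path: the blind forecast that the path would run in one stage holds: the path runs in one stage.

Now the height of the climb. The calculation gives an 80.1 kcal/mol barrier in electronic energy above the minimum at the reactant end of the path at B3LYP-D3(BJ)/def2-SVP in the gas phase. With a second functional on the same geometry it gives an 80.8 kcal/mol barrier in electronic energy above the minimum at the reactant end of the path at ωB97M-V/def2-TZVP//B3LYP-D3(BJ)/def2-SVP in the gas phase. On the height: the blind forecast of 52.0 kcal/mol for the barrier in electronic energy above the minimum at the reactant end of the path at B3LYP-D3(BJ)/def2-SVP in the gas phase came out 28.1 kcal/mol too low.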